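How much does the barrier of this step depend on the level of theory I pick?

Let us take the bonds in the reaction as drawn, `C/[CH:7]=[CH:9]/[CH-:4][N+:6](c1cccnc1)=[CH2:8]>>C[C@H:7]1[CH2:8][N:6](c2cccnc2)[CH:4]=[CH:9]1`: C8-C7 forms, and no bond breaks. Around it the drawing redistributes the others. C9-C7 drops to a single bond, N6-C8 drops to a single bond, and C4-C9 rises to a double bond. The reactant carries a formal positive charge on N6 and a formal negative charge on C4, and the product carries neither. The product holds a five-membered ring of N6, C8, C7, C9 and C4, with the methyl group on C7 and the pyridine ring on N6. The step drawn here, read from left to right, is a 1,5-electrocyclisation of a C-vinyl azomethine ylide.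

The saddle point and the minima on both sides were optimised at B3LYP-D3(BJ)/def2-SVP, and every other level is a single point on those structures. A barrier is always a barrier at some level, which leaves two open questions. How high is this saddle point at each level? And how far does each single point lie from the value at the geometry's own level?

Unless something else is named, an energy here is an electronic energy at B3LYP-D3(BJ)/def2-SVP in the gas phase and a barrier is counted from the reactant at its lowest located minimum. The optimisation itself comes with a 9.0 kcal/mol barrier at B3LYP-D3(BJ)/def2-SVP in the gas phase, in electronic energy, above the reactant at its lowest located minimum. Turning to a different functional and basis set, the calculation arrives at an 8.2 kcal/mol barrier at M06-2X/6-31G(d)//B3LYP-D3(BJ)/def2-SVP in the gas phase, in electronic energy, above the reactant at its lowest located minimum. Another functional comes next, and its single point yields an 8.5 kcal/mol barrier at ωB97X-D/6-311+G(d,p)//B3LYP-D3(BJ)/def2-SVP in the gas phase, in electronic energy, above the reactant at its lowest located minimum. Keeping that functional and taking another basis set, the saddle point stands at an 8.9 kcal/mol barrier at ωB97X-D/def2-TZVP//B3LYP-D3(BJ)/def2-SVP in the gas phase, in electronic energy, above the reactant at its lowest located minimum.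

Now look at the far end of the step, the product, in the same order. The optimisation comes with a reaction energy of -42.5 kcal/mol at B3LYP-D3(BJ)/def2-SVP in the gas phase, in electronic energy, between the reactant and the product, each at its lowest located minimum. The next single point yields a reaction energy of -49.3 kcal/mol at M06-2X/6-31G(d)//B3LYP-D3(BJ)/def2-SVP in the gas phase, in electronic energy, between the reactant and the product, each at its lowest located minimum. After it stands a reaction energy of -48.6 kcal/mol at ωB97X-D/6-311+G(d,p)//B3LYP-D3(BJ)/def2-SVP in the gas phase, in electronic energy, between the reactant and the product, each at its lowest located minimum. The last of the series computes a reaction energy of -47.9 kcal/mol at ωB97X-D/def2-TZVP//B3LYP-D3(BJ)/def2-SVP in the gas phase, in electronic energy, between the reactant and the product, each at its lowest located minimum.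

That brings us back to your question, so let us set each single-point barrier against the geometry's own level. For the first of them, going from B3LYP-D3(BJ)/def2-SVP to M06-2X/6-31G(d)//B3LYP-D3(BJ)/def2-SVP, in electronic energy in the gas phase, moves the barrier, counted from the reactant at its lowest located minimum, by 0.8 kcal/mol: the two values count as about the same. For the next, going from B3LYP-D3(BJ)/def2-SVP to ωB97X-D/6-311+G(d,p)//B3LYP-D3(BJ)/def2-SVP, in electronic energy in the gas phase, moves the barrier, counted from the reactant at its lowest located minimum, by 0.5 kcal/mol: the two values count as about the same. And with the other basis set, going from B3LYP-D3(BJ)/def2-SVP to ωB97X-D/def2-TZVP//B3LYP-D3(BJ)/def2-SVP, in electronic energy in the gas phase, moves the barrier, counted from the reactant at its lowest located minimum, by 0.1 kcal/mol: the two values count as about the same.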